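`c1ccc(C[S@@:6]([CH2:1][CH:4]=[CH2:2])=[O:7])cc1`

Two bonds to track in this one, C2-O7 to be made and C1-S6 to be broken, in this reaction: `c1ccc(C[S@@:6]([CH2:1][CH:4]=[CH2:2])=[O:7])cc1>>c1ccc(C[S:6][O:7][CH2:2][CH:4]=[CH2:1])cc1`. The step drawn here, read from left to right, is a [2,3]-sigmatropic rearrangement of an allylic sulfoxide or selenoxide (the Mislow-Evans type).

Left side. S6 is the sulfur of a sulfoxide, drawn with a double bond to O7 and with two carbon groups. One group is the allyl chain: C1 is bonded to S6, C1 to C4, and C4 to C2 by the drawn double bond. The other group is a benzyl group, a methylene joined to S6 on one side and to a six-membered phenyl ring on the other. S6 carries a stereo mark on the left side and none on the right.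

Right side. S6 and O7 are joined by a single bond, and S6 holds the benzyl group as before. O7 now carries the allyl chain through C2, and the double bond is drawn between C4 and C1. The chain has swapped its point of attachment: C1 holds it to S6 on the left, C2 holds it to O7 on the right.

Now the bond changes, atom by atom. C2-O7 forms, joining the oxygen to the methylene end of the drawn double bond. C1-S6 breaks, and that frees the other end of the chain. C4-C1 rises to a double bond. C2-C4 drops to a single bond. S6-O7 drops to a single bond. One bond forms, one breaks, and the other three keep their atoms and change their order.

What sits on the reacting atoms, as drawn: C1 and C2 are methylene carbons with two hydrogens each, on both sides of the arrow. C4 carries one hydrogen. The chain has no substituent on C1, C4 or C2. O7 has S6 as its only neighbour on the left. S6 is the one reacting atom with a group from outside the chain, the benzyl group, and the phenyl ring stands one carbon away from S6. Both structures are drawn neutral, with no formal charges. At the saddle point the reacting atoms S6, O7, C2, C4 and C1 form a ring of five atoms.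

A bond's progress is the share made of its change in Wiberg bond order from end to end of the path; the energies, electronic, in the gas phase, at B3LYP-D3(BJ)/def2-SVP, count from the minimum at the reactant end of the path. 14.2 kcal/mol is the barrier, -7.1 kcal/mol the reaction energy. The saddle point in numbers: C2-O7 2.04 Å (bond order 0.38) and C1-S6 2.48 Å (bond order 0.34). At the saddle point the two forming and breaking bonds have come 48% of their way on the mean; its class, 43 steps computed alike, has a median of 45%, with eight of ten from 39% to 48%: this step lies at the upper edge of that span, within a point of its end. Of these steps the half with a reaction energy of -10.6 kcal/mol or under has its saddle points at a median of 42%, the other half at 47%: in this class the bonds have come less far at the saddle points of the more downhill steps; this step is of the less downhill half. Three classes computed alike, in the order of their median reaction energies, each with that median and with the median of how far the bonds have come at its saddle points: 102 steps of the kind a [4+2] cycloaddition of an alpha-oxoketene with an alkyne to a 4H-pyran-4-one: -58.8 kcal/mol, 24%; this step's own class, 43 steps: -10.6 kcal/mol, 45%; 181 steps of the kind a retro-Diels-Alder loss of an alkyne from a 7-oxanorbornadiene to a furan: +11.1 kcal/mol, 60%. In this step's class the bonds have come within 6 points of the class's median in eight of ten or more of the steps: so much to allow for on a next step of the class; less far the more downhill that next step is. Oxidised sulfur needs a larger basis than def2-SVP. With the geometries unchanged, a better level, ωB97M-V/def2-TZVP, gives this step a barrier of 26.3 kcal/mol and a reaction energy of +2.0 kcal/mol. In electronic energy the step is therefore uphill, not downhill. At ωB97M-V/def2-TZVP the median reaction energy for this step's class would be about -2 kcal/mol in place of -10.6 kcal/mol. In solution an allylic sulfoxide is as a rule more stable than its sulfenate, so that rearrangement usually runs slightly uphill.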